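`C[C@H:8]1[C:9](=O)[O:4][CH2:7][CH:5]=[C:1]1C(F)(F)F`

A: The bonds to look at are C8-C9 and C7-O4 in `C[C@H:8]1[C:9](=O)[O:4][CH2:7][CH:5]=[C:1]1C(F)(F)F>>C/[CH:8]=[C:1](\C(F)(F)F)[CH:5]=[CH2:7].O=[C:9]=[O:4]`. Both break.

B: What becomes of the bonds that remain in the ring?

A: C8-C1 rises to a double bond, and C5-C7 rises to a double bond. C1-C5 drops to a single bond. O4-C9 rises to a double bond. The reactant, `C[C@H:8]1[C:9](=O)[O:4][CH2:7][CH:5]=[C:1]1C(F)(F)F`, has a ring of six atoms, and that ring opens. The methyl group stays on C8, and the trifluoromethyl group stays on C1. As drawn, from left to right, this step is a retro-hetero-Diels-Alder loss of carbon dioxide from a 3,6-dihydro-2-pyranone to a diene.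

B: Which atoms go where?

A: C8, C1, C5 and C7 make up the chain of `C=C/C(=C/C)C(F)(F)F`. C9 and O4 end up in `O=C=O`.

B: Where does the geometry of the saddle point come from?

A: The saddle point and the minima on both sides were optimised at B3LYP-D3(BJ)/def2-SVP. Every other level is a single point on those geometries.

B: Then two things are open. How high is the saddle point above the reactant? And how far does that number differ from level to level?

A: Barriers are counted from the reactant at its lowest located minimum; unless something else is named they are given in electronic energy, in the gas phase, at B3LYP-D3(BJ)/def2-SVP. For the optimised structures the calculation finds a barrier in electronic energy above the reactant at its lowest located minimum at B3LYP-D3(BJ)/def2-SVP in the gas phase that comes to 42.1 kcal/mol.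

B: And the single points, one by one?

A: They begin with a barrier in electronic energy above the reactant at its lowest located minimum at B3LYP/6-31G(d)//B3LYP-D3(BJ)/def2-SVP in the gas phase that comes to 42.3 kcal/mol. Next comes a barrier in electronic energy above the reactant at its lowest located minimum at B3LYP-D3(BJ)/def2-TZVP//B3LYP-D3(BJ)/def2-SVP in the gas phase that comes to 40.3 kcal/mol. The third single point yields a barrier in electronic energy above the reactant at its lowest located minimum at M06-2X/def2-TZVP//B3LYP-D3(BJ)/def2-SVP in the gas phase that comes to 49.2 kcal/mol. The fourth brings a barrier in electronic energy above the reactant at its lowest located minimum at ωB97M-V/def2-TZVP//B3LYP-D3(BJ)/def2-SVP in the gas phase that comes to 48.3 kcal/mol. The last one gives a barrier in electronic energy above the reactant at its lowest located minimum at ωB97X-D/def2-SVP//B3LYP-D3(BJ)/def2-SVP in the gas phase that comes to 50.0 kcal/mol.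

B: What about the two sides of the step, with the products apart from each other?

A: For the optimised minima there is a reaction energy in electronic energy between the separate, relaxed molecules of the two sides at B3LYP-D3(BJ)/def2-SVP in the gas phase that comes to 3.9 kcal/mol. The single points start with a reaction energy in electronic energy between the separate, relaxed molecules of the two sides at B3LYP/6-31G(d)//B3LYP-D3(BJ)/def2-SVP in the gas phase that comes to -0.3 kcal/mol. Then comes a reaction energy in electronic energy between the separate, relaxed molecules of the two sides at B3LYP-D3(BJ)/def2-TZVP//B3LYP-D3(BJ)/def2-SVP in the gas phase that comes to -2.5 kcal/mol. Next stands a reaction energy in electronic energy between the separate, relaxed molecules of the two sides at M06-2X/def2-TZVP//B3LYP-D3(BJ)/def2-SVP in the gas phase that comes to 2.7 kcal/mol. The fourth is a reaction energy in electronic energy between the separate, relaxed molecules of the two sides at ωB97M-V/def2-TZVP//B3LYP-D3(BJ)/def2-SVP in the gas phase that comes to 3.4 kcal/mol. The last is a reaction energy in electronic energy between the separate, relaxed molecules of the two sides at ωB97X-D/def2-SVP//B3LYP-D3(BJ)/def2-SVP in the gas phase that comes to 7.9 kcal/mol.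

B: Now the barriers again, each level set beside the geometry's own, in the same sequence. What is the difference in each case, and which way does it go?

A: Take the first single point: in electronic energy in the gas phase, the change from B3LYP-D3(BJ)/def2-SVP to B3LYP/6-31G(d)//B3LYP-D3(BJ)/def2-SVP moves the barrier, counted from the reactant at its lowest located minimum, by 0.2 kcal/mol, which counts as about the same. For the second, in electronic energy in the gas phase, the change from B3LYP-D3(BJ)/def2-SVP to B3LYP-D3(BJ)/def2-TZVP//B3LYP-D3(BJ)/def2-SVP lowers the barrier, counted from the reactant at its lowest located minimum, by 1.8 kcal/mol.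

B: And the remaining three?

A: For the third, in electronic energy in the gas phase, the change from B3LYP-D3(BJ)/def2-SVP to M06-2X/def2-TZVP//B3LYP-D3(BJ)/def2-SVP raises the barrier, counted from the reactant at its lowest located minimum, by 7.1 kcal/mol. For the fourth, in electronic energy in the gas phase, the change from B3LYP-D3(BJ)/def2-SVP to ωB97M-V/def2-TZVP//B3LYP-D3(BJ)/def2-SVP raises the barrier, counted from the reactant at its lowest located minimum, by 6.2 kcal/mol. For the last, in electronic energy in the gas phase, the change from B3LYP-D3(BJ)/def2-SVP to ωB97X-D/def2-SVP//B3LYP-D3(BJ)/def2-SVP raises the barrier, counted from the reactant at its lowest located minimum, by 7.9 kcal/mol.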